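In `C[C@@H:6]([CH:9]=O)[CH2:2][O:5]N`, C6 carries a methyl group, one hydrogen and the formyl group, whose carbon is C9, and it is also bonded to the methylene carbon C2. C2 holds O5, and O5 bears an amino group. C9 and O5 are linked through C6 and C2. The step as drawn is `C[C@@H:6]([CH:9]=O)[CH2:2][O:5]N>>C[CH:6]=[CH2:2].N[O:5][CH:9]=O`. On the right, the chain has come apart into `[CH2:2]=[CH:6]C` and `N[O:5][CH:9]=O`: C9-O5 forms, C6-C9 breaks, C2-O5 breaks, and C6-C2 rises to a double bond. The formyl group has passed from C6 to O5, while the methyl group on C6 and the amino group on O5 keep their bonds. At the saddle point the reacting atoms C2, C6, C9 and O5 form a ring of four atoms.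

The saddle point and the minima on both sides were optimised at B3LYP-D3(BJ)/def2-SVP in the gas phase. Three further levels are single points on those geometries: B3LYP/def2-SVP, M06-2X/def2-TZVP and ωB97M-V/def2-TZVP. How high does the saddle point lie at each of these levels? What energy separates the two ends of the path? And how far does each single point stand from the geometry's own level?

Barriers are counted from the minimum at the reactant end of the path; unless something else is named they are given in electronic energy, in the gas phase, at B3LYP-D3(BJ)/def2-SVP. On the optimised path, the step carries a barrier of 59.9 kcal/mol in electronic energy above the minimum at the reactant end of the path at B3LYP-D3(BJ)/def2-SVP in the gas phase. The first single point gives a barrier of 59.4 kcal/mol in electronic energy above the minimum at the reactant end of the path at B3LYP/def2-SVP//B3LYP-D3(BJ)/def2-SVP in the gas phase. Next comes a barrier of 64.8 kcal/mol in electronic energy above the minimum at the reactant end of the path at M06-2X/def2-TZVP//B3LYP-D3(BJ)/def2-SVP in the gas phase. The third single point yields a barrier of 63.0 kcal/mol in electronic energy above the minimum at the reactant end of the path at ωB97M-V/def2-TZVP//B3LYP-D3(BJ)/def2-SVP in the gas phase.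

Now the two ends of the path, the reactant on one side and the pair of products on the other. The optimised minima give a 0.2 kcal/mol reaction energy in electronic energy between the minima at the two ends of the path at B3LYP-D3(BJ)/def2-SVP in the gas phase. For the first single point, the step has a -1.4 kcal/mol reaction energy in electronic energy between the minima at the two ends of the path at B3LYP/def2-SVP//B3LYP-D3(BJ)/def2-SVP in the gas phase. The second brings a 0.5 kcal/mol reaction energy in electronic energy between the minima at the two ends of the path at M06-2X/def2-TZVP//B3LYP-D3(BJ)/def2-SVP in the gas phase. The third brings a 0.1 kcal/mol reaction energy in electronic energy between the minima at the two ends of the path at ωB97M-V/def2-TZVP//B3LYP-D3(BJ)/def2-SVP in the gas phase.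

The saddle point remains, with the single points taken in the same sequence as before. For the first of them, set against B3LYP-D3(BJ)/def2-SVP, B3LYP/def2-SVP//B3LYP-D3(BJ)/def2-SVP moves the barrier, counted from the minimum at the reactant end of the path, by 0.4 kcal/mol, which counts as about the same, both in electronic energy in the gas phase. For the second, set against B3LYP-D3(BJ)/def2-SVP, M06-2X/def2-TZVP//B3LYP-D3(BJ)/def2-SVP raises the barrier, counted from the minimum at the reactant end of the path, by 4.9 kcal/mol, both in electronic energy in the gas phase. For the third, set against B3LYP-D3(BJ)/def2-SVP, ωB97M-V/def2-TZVP//B3LYP-D3(BJ)/def2-SVP raises the barrier, counted from the minimum at the reactant end of the path, by 3.2 kcal/mol, both in electronic energy in the gas phase.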